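Student: How high is the barrier when `[CH:3]#[C:5][C@H:2](C)[CH2:9][CH3:7]` splits into `C=C` and `C=C=CC`, and what does the transition state look like?

Tutor: Let us begin as somebody would who has only the drawings. The forecaster pictured a fragmentation through a ring, in which the ethyl group on C2 would leave as ethylene. It reasoned that the terminal hydrogen of that group would cross over to the far carbon of the alkyne. The forecaster judged the exchange of bonds to be costly in energy, so it expected the transition state to lie late. On the same reasoning the carbon-carbon bond should already be stretched there, and the hydrogen should be closer to its final place than to a mere contact. The forecaster thought that a primary carbon of a plain ethyl group would be a poor source of hydrogen. It expected the methyl group on C2 to help as the bond to C2 lengthens. The forecaster assumed that cleavages of this sort would be demanding, and it guessed the barrier accordingly.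

Now read the labelled reaction, `C[C@@H:2]([C:5]#[CH:3])[CH2:9][CH3:7]>>[CH2:7]=[CH2:9].C[CH:2]=[C:5]=[CH2:3]`. C3-H7 forms, C7-H7 breaks and C9-C2 breaks. The reacting atoms C3, C5, C2, C9, C7 and H7 make a ring of six atoms at the transition state.

Geometry comes before energy. The hydrogen starts with C7-H7 at 1.10 Å at the reactant end of the path. In the optimised saddle point we find C7-H7 at 1.45 Å at the transition state and C3-H7 at 1.31 Å. On that new bond to hydrogen, the forecast of 1.45 Å for C3-H7 was 0.14 Å too long, which counts as a hit. The carbon-carbon bond starts with C9-C2 at 1.54 Å at the reactant end of the path, and the saddle point has C9-C2 at 2.11 Å at the transition state. The forecast of 2.15 Å for C9-C2 was 0.04 Å too long, which counts as a hit.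

How far has each bond come? One convention is needed here: by bond order is meant the Wiberg bond order in the IAO basis, by charge the IAO charge, at B3LYP-D3(BJ)/def2-SVP. The calculation finds that C3-H7 stands at 54% of its change in bond order at the transition state, and that C7-H7 stands at 57% of its change in bond order. For the third bond, C9-C2 stands at 53% of its change in bond order. The ring as a whole shows a synchronicity of 0.98 at the transition state. As for where the saddle point lies along the path, the blind forecast that the transition state would be late does not hold: the saddle point is central.

Now your question about height. A word on the energies: what follows is electronic energy at ωB97M-V/def2-TZVP on geometries from B3LYP-D3(BJ)/def2-SVP in the gas phase wherever nothing else is named, with each barrier counted from the minimum at the reactant end of the path. Between the ends of the path there is a reaction energy in electronic energy between the minima at the two ends of the path at ωB97M-V/def2-TZVP//B3LYP-D3(BJ)/def2-SVP in the gas phase that comes to 24.0 kcal/mol. The climb itself comes out as a barrier of 61.3 kcal/mol in electronic energy above the minimum at the reactant end of the path at ωB97M-V/def2-TZVP//B3LYP-D3(BJ)/def2-SVP in the gas phase. Against this value, the blind forecast of 55.0 kcal/mol for the barrier in electronic energy above the minimum at the reactant end of the path at ωB97M-V/def2-TZVP//B3LYP-D3(BJ)/def2-SVP in the gas phase was 6.3 kcal/mol too low.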